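Which bonds have to be made and broken in `[H]/[N:2]=[CH:7]\C.C[C:5](N)=[O:1]>>C[C@@:5]1(N)[O:1][C@@H:7](C)[NH:2]1`, and how far does the barrier of such a step depend on the kind of calculation?

C5-N2 and O1-C7 are the two bonds to form, while C5-O1 and C7-N2 each drop to a single bond. The steps of one class all share one pattern of changing bonds between the same elements; in this step a carbon-nitrogen bond forms, a carbon-oxygen bond forms, a carbon-nitrogen double bond becomes a single bond and a carbon-oxygen double bond becomes a single bond; the members are steps that start from two molecules, taken from a public data set and computed anew. Of a structure only the changing bonds, and which of them have an atom in common, decide on membership; 9 non-hydrogen atoms is the largest member's size.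

Take the two molecules in turn. The first is ethanimine, `[H]/[N:2]=[CH:7]\C`: N2 carries one hydrogen and is double-bonded to C7, and C7 carries a methyl group and one hydrogen. The second is acetamide, `C[C:5](N)=[O:1]`: C5 carries a methyl group and an amino group and is double-bonded to O1. Each molecule brings one double bond to the step, N2 meeting C5 and O1 meeting C7. At the saddle point the reacting atoms form a ring of four atoms. The product, `C[C@H:7]1[NH:2][C@:5](C)(N)[O:1]1`, holds a new four-membered ring with O1 and N2 opposite each other. C5 now bears a methyl group, an amino group, O1 and N2; C7 bears a methyl group, one hydrogen, O1 and N2; N2 bears one hydrogen, and C5 and C7 are stereocentres as drawn.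

The geometries come from B3LYP-D3(BJ)/def2-SVP; the barriers, electronic energies in the gas phase, count from the separated molecules. The barrier of this step: 48.0 kcal/mol at M06-2X/def2-TZVP; 47.1 kcal/mol at ωB97M-V/def2-TZVP; the move, -0.9 kcal/mol. In its class, 88 steps computed alike, the same change comes to -1.5 kcal/mol in the median and to between -2.3 kcal/mol and -0.9 kcal/mol in eight of ten: this step lies at the upper edge of that span. Take the barrier at M06-2X/def2-TZVP of a next step computed alike and add the median of its class; the barrier at ωB97M-V/def2-TZVP should lie within 0.8 kcal/mol of that: of the steps counted, eight of ten or more bear that out. This step's own two misses: 0.9 kcal/mol with nothing added, 0.6 kcal/mol with the median added (46.5 kcal/mol against 47.1 kcal/mol); the second is within the allowance. The 88 steps counted include this step.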